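Question: for the addition of `[O-:5][N+:8]#[C:6]Cl` to `[CH2:9]=[C:3](C)CC`, which bonds change, and what barrier does each level of theory assign to the one saddle point?

Answer. Two new bonds have to be made: C6-C9 forms, and O5-C3 forms. No bond of either reactant is lost outright. In the drawn structures the triple bond C6-N8 drops to a double bond, and the double bond C9-C3 drops to a single bond. The labelled equation is `Cl[C:6]#[N+:8][O-:5].CC[C:3](C)=[CH2:9]>>CC[C@:3]1(C)[O:5][N:8]=[C:6](Cl)[CH2:9]1`. C6 carries the chlorine and joins the methylene end C9 of the alkene. O5, which bears the formal negative charge in `Cl[C:6]#[N+:8][O-:5]`, joins C3, the alkene carbon that holds the methyl and the ethyl group. The product `CC[C@@:3]1(C)[CH2:9][C:6](Cl)=[N:8][O:5]1` is a ring of five members in which C3 has become a stereocentre with four different neighbours.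

At the saddle point the reacting atoms form a ring of five atoms: C3, O5, N8, C6 and C9. The saddle point and the minima on both sides were optimised at B3LYP-D3(BJ)/def2-SVP in the gas phase; every other level enters as a single point on those geometries.

How high is the barrier, and how far does the number differ from one level to another? As a convention, energies are given in electronic energy at B3LYP-D3(BJ)/def2-SVP in the gas phase, unless something else is named, and a barrier is counted from the separated molecules. At the geometry's own level the climb comes out as a barrier in electronic energy above the separated molecules at B3LYP-D3(BJ)/def2-SVP in the gas phase that comes to 3.5 kcal/mol. The step ends with a -57.1 kcal/mol reaction energy in electronic energy between the separate, relaxed molecules of the two sides at B3LYP-D3(BJ)/def2-SVP in the gas phase.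

What does the same basis set give once the dispersion term is left out? The single points yield a barrier in electronic energy above the separated molecules at B3LYP/def2-SVP//B3LYP-D3(BJ)/def2-SVP in the gas phase that comes to 9.5 kcal/mol. Against the starting level, in electronic energy in the gas phase, the change from B3LYP-D3(BJ)/def2-SVP to B3LYP/def2-SVP//B3LYP-D3(BJ)/def2-SVP raises the barrier, counted from the separated molecules, by 6.0 kcal/mol. The reaction energy is then a -50.5 kcal/mol reaction energy in electronic energy between the separate, relaxed molecules of the two sides at B3LYP/def2-SVP//B3LYP-D3(BJ)/def2-SVP in the gas phase.

Next comes the Pople-type basis set, where the calculation finds a barrier in electronic energy above the separated molecules at B3LYP/6-31G(d)//B3LYP-D3(BJ)/def2-SVP in the gas phase that comes to 7.3 kcal/mol. Here in electronic energy in the gas phase, the change from B3LYP-D3(BJ)/def2-SVP to B3LYP/6-31G(d)//B3LYP-D3(BJ)/def2-SVP raises the barrier, counted from the separated molecules, by 3.7 kcal/mol.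

With the dispersion term kept and the triple-zeta basis set, the result is a barrier in electronic energy above the separated molecules at B3LYP-D3(BJ)/def2-TZVP//B3LYP-D3(BJ)/def2-SVP in the gas phase that comes to 5.7 kcal/mol. For this pair of levels, in electronic energy in the gas phase, the change from B3LYP-D3(BJ)/def2-SVP to B3LYP-D3(BJ)/def2-TZVP//B3LYP-D3(BJ)/def2-SVP raises the barrier, counted from the separated molecules, by 2.1 kcal/mol.

The remaining two levels use the range-separated functional. With the split-valence basis set, in electronic energy in the gas phase, the change from B3LYP-D3(BJ)/def2-SVP to ωB97X-D/def2-SVP//B3LYP-D3(BJ)/def2-SVP raises the barrier, counted from the separated molecules, by 4.1 kcal/mol. With the triple-zeta basis set, in electronic energy in the gas phase, the change from B3LYP-D3(BJ)/def2-SVP to ωB97X-D/def2-TZVP//B3LYP-D3(BJ)/def2-SVP raises the barrier, counted from the separated molecules, by 6.6 kcal/mol. Outside that comparison, ωB97M-V/def2-TZVP, which benchmarks usually find more accurate, gives this step a reaction energy of -64.4 kcal/mol on the same geometries.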